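`C[C:7]#[N+:5][CH-:8]/[C:1](C)=[N:6]/c1ccc(C(F)(F)F)cc1`

A methyl group sits on C7, and a second methyl group sits on C1. N5, next to C7, carries the formal positive charge. C8, which bears one hydrogen, carries the formal negative charge and links N5 to C1. N6 is joined to C1 and bears a phenyl ring with a trifluoromethyl group para to the nitrogen.

The step as drawn is `C[C:7]#[N+:5][CH-:8]/[C:1](C)=[N:6]/c1ccc(C(F)(F)F)cc1>>C[c:7]1[n:5][cH:8][c:1](C)[n:6]1-c1ccc(C(F)(F)F)cc1`.

As drawn, from left to right, this step is a ring closure of a C-imidoyl nitrile ylide to an imidazole.

Which bonds change? C7-N6 forms, and the drawn product holds a five-membered ring. In the same step, C7-N5 drops from a triple to a double bond, C1-N6 drops to a single bond and C8-C1 rises to a double bond. Three things are open. How high is the saddle point on the way to this ring? What happens to that number as the kind of energy changes? And from where is it counted?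

Start with the height. Throughout, barriers are counted from the reactant at its lowest located minimum; unless something else is named they are given in electronic energy, in the gas phase, at ωB97M-V/def2-TZVP//B3LYP-D3(BJ)/def2-SVP. The bare count gives the step a 0.8 kcal/mol barrier in electronic energy above the reactant at its lowest located minimum at ωB97M-V/def2-TZVP//B3LYP-D3(BJ)/def2-SVP in the gas phase.

What do the other kinds of energy say? Zero-point energy comes first, and with it the step has a 0.6 kcal/mol barrier in electronic energy with zero-point energy above the reactant at its lowest located minimum at ωB97M-V/def2-TZVP//B3LYP-D3(BJ)/def2-SVP in the gas phase. Enthalpy comes next, and the calculation assigns a 0.1 kcal/mol barrier in enthalpy above the reactant at its lowest located minimum at ωB97M-V/def2-TZVP//B3LYP-D3(BJ)/def2-SVP in the gas phase.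

The next quantity is the one that enters the rate constant of a step: the reversible work of reaching the saddle point at constant temperature and pressure. With harmonic vibrations, the step has a 1.9 kcal/mol barrier in free energy (harmonic, 1 atm) above the reactant at its lowest located minimum at ωB97M-V/def2-TZVP//B3LYP-D3(BJ)/def2-SVP in the gas phase. At the level of the geometry, going from electronic energy to free energy (harmonic, 1 atm) at B3LYP-D3(BJ)/def2-SVP in the gas phase raises the barrier, counted from the reactant at its lowest located minimum, by 1.1 kcal/mol. The treatment of the low modes is the next choice, and it brings a 1.3 kcal/mol barrier in free energy (low modes after Grimme, 1 atm) above the reactant at its lowest located minimum at ωB97M-V/def2-TZVP//B3LYP-D3(BJ)/def2-SVP in the gas phase.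

What remains is the standard state. The harmonic treatment then comes to a 1.9 kcal/mol barrier in free energy (harmonic, 1 M) above the reactant at its lowest located minimum at ωB97M-V/def2-TZVP//B3LYP-D3(BJ)/def2-SVP in the gas phase. With the low modes treated as before, the step has a 1.3 kcal/mol barrier in free energy (low modes after Grimme, 1 M) above the reactant at its lowest located minimum at ωB97M-V/def2-TZVP//B3LYP-D3(BJ)/def2-SVP in the gas phase.

From where is the count taken? Up to here, the zero has been the reactant at its lowest located minimum. The minimum at the reactant end of the path is a starting point of its own. From that zero, the step has a 0.8 kcal/mol barrier in electronic energy above the minimum at the reactant end of the path at ωB97M-V/def2-TZVP//B3LYP-D3(BJ)/def2-SVP in the gas phase.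

Where does the step lead? The path has a reaction energy of -62.2 kcal/mol in electronic energy between the minima at the two ends of the path at ωB97M-V/def2-TZVP//B3LYP-D3(BJ)/def2-SVP in the gas phase. The path also has a reaction energy of -54.8 kcal/mol in electronic energy between the minima at the two ends of the path at B3LYP-D3(BJ)/def2-SVP in the gas phase.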